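In `COC(=O)[CH:8]=[N+:7]=[N-:9].Fc1ccccc1C[C:6]#[CH:3]>>COC(=O)[C@H:8]1[N:7]=[N:9][CH:3]=[C:6]1Cc1ccccc1F`, two bonds have to be made, C8-C6 and N9-C3. What else must change in the drawing? C8-N7 drops to a single bond and C6-C3 drops to a double bond. The step drawn here, read from left to right, is a 1,3-dipolar cycloaddition of a diazo compound to an alkyne.

What can be read off the structures? C8 carries the ester group and one hydrogen, N7 the positive formal charge and N9 the negative one. C6 carries the methylene group that leads to the fluorinated benzene ring, and C3 carries a hydrogen. In the product a ring of five atoms has closed, running C8, N7, N9, C3, C6, and no formal charge remains.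

Where was the path located? The saddle point and the minima on both sides were optimised at B3LYP-D3(BJ)/def2-SVP in gas phase. At the saddle point the ester carbonyl group is s-trans to the C8-N7 double bond, with the reacting atoms in a ring of five atoms. Every other level is a single point on those geometries. A number needs its terms before anything else: here the level is B3LYP-D3(BJ)/def2-SVP in the gas phase, energies are told in electronic energy and a barrier is measured from the complex of the two partners, save where something else is named.

A sceptic asks two things of each other level: which sign does its shift carry, and how large is it? Take B3LYP/6-31G(d) first. In electronic energy in the gas phase, the change from B3LYP-D3(BJ)/def2-SVP to B3LYP/6-31G(d)//B3LYP-D3(BJ)/def2-SVP moves the barrier, counted from the complex of the two partners, by 0.1 kcal/mol: the two values count as about the same. What of B3LYP-D3(BJ)/def2-TZVP? In electronic energy in the gas phase, the change from B3LYP-D3(BJ)/def2-SVP to B3LYP-D3(BJ)/def2-TZVP//B3LYP-D3(BJ)/def2-SVP raises the barrier, counted from the complex of the two partners, by 1.1 kcal/mol. And PBE0-D3(BJ)/def2-SVP? In electronic energy in the gas phase, the change from B3LYP-D3(BJ)/def2-SVP to PBE0-D3(BJ)/def2-SVP//B3LYP-D3(BJ)/def2-SVP lowers the barrier, counted from the complex of the two partners, by 1.3 kcal/mol.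

With the shifts in hand, what are the barriers themselves? The calculation gives a 23.9 kcal/mol barrier at B3LYP-D3(BJ)/def2-SVP in the gas phase, in electronic energy, above the complex of the two partners. The single points, in the same order, begin with a 23.8 kcal/mol barrier at B3LYP/6-31G(d)//B3LYP-D3(BJ)/def2-SVP in the gas phase, in electronic energy, above the complex of the two partners. Next comes a 25.0 kcal/mol barrier at B3LYP-D3(BJ)/def2-TZVP//B3LYP-D3(BJ)/def2-SVP in the gas phase, in electronic energy, above the complex of the two partners. The remaining single point brings a 22.6 kcal/mol barrier at PBE0-D3(BJ)/def2-SVP//B3LYP-D3(BJ)/def2-SVP in the gas phase, in electronic energy, above the complex of the two partners.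

What of the energy between the two ends of the path: does it also carry the mark of the level? The geometry's own level returns a -38.0 kcal/mol reaction energy at B3LYP-D3(BJ)/def2-SVP in the gas phase, in electronic energy, between the minima at the two ends of the path. The single points open with a -40.6 kcal/mol reaction energy at B3LYP/6-31G(d)//B3LYP-D3(BJ)/def2-SVP in the gas phase, in electronic energy, between the minima at the two ends of the path. After that stands a -34.0 kcal/mol reaction energy at B3LYP-D3(BJ)/def2-TZVP//B3LYP-D3(BJ)/def2-SVP in the gas phase, in electronic energy, between the minima at the two ends of the path. The remaining single point yields a -46.8 kcal/mol reaction energy at PBE0-D3(BJ)/def2-SVP//B3LYP-D3(BJ)/def2-SVP in the gas phase, in electronic energy, between the minima at the two ends of the path.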